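The step is drawn as `CCC/[CH:1]=[CH:7]/[CH2:6][Se@@:5](C)=[O:3]>>CCC[C@H:1]([CH:7]=[CH2:6])[O:3][Se:5]C`. On the left, C1 carries a propyl chain and stands in a double bond to C7; C7 is joined to the methylene carbon C6, and C6 is bonded to Se5, which carries a methyl group and the doubly bonded oxygen O3. On the right, O3 is bonded to both C1 and Se5, the methyl group stays on Se5, and C7 and C6 form a terminal vinyl group on C1. Reading the two sides against each other, C1-O3 forms and C6-Se5 breaks. C1-C7 drops to a single bond, C7-C6 rises to a double bond, and Se5-O3 drops to a single bond. C1 stands two bonds away from C6 in the drawing, so the bond to selenium is given up at one end of the three-carbon chain and the bond to oxygen is made at the other.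

The step drawn here, read from left to right, is a [2,3]-sigmatropic rearrangement of an allylic sulfoxide or selenoxide (the Mislow-Evans type).

The saddle point and the minima on both sides were optimised at B3LYP-D3(BJ)/def2-SVP, and in the calculation the reacting atoms at the saddle point form a ring of five atoms: C1, C7, C6, Se5 and O3. Each further level named below is a single point on those structures. Two questions are open. How high does the saddle point stand above the reactant? And how far does that number, with the reaction energy beside it, differ from one level to another?

Here the level is B3LYP-D3(BJ)/def2-SVP in the gas phase, energies are told in electronic energy and a barrier is measured from the reactant at its lowest located minimum, save where something else is named. The calculation gives the step a barrier that comes to 11.5 kcal/mol above the reactant at its lowest located minimum, in electronic energy at B3LYP-D3(BJ)/def2-SVP in the gas phase and a -15.6 kcal/mol reaction energy between the reactant and the product, each at its lowest located minimum, in electronic energy at B3LYP-D3(BJ)/def2-SVP in the gas phase.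

The basis set is the place to begin. One change of basis set brings a barrier that comes to 11.3 kcal/mol above the reactant at its lowest located minimum, in electronic energy at B3LYP-D3(BJ)/6-31G(d)//B3LYP-D3(BJ)/def2-SVP in the gas phase, and beside it stands a -15.0 kcal/mol reaction energy between the reactant and the product, each at its lowest located minimum, in electronic energy at B3LYP-D3(BJ)/6-31G(d)//B3LYP-D3(BJ)/def2-SVP in the gas phase. From B3LYP-D3(BJ)/def2-SVP to B3LYP-D3(BJ)/6-31G(d)//B3LYP-D3(BJ)/def2-SVP the barrier, counted from the reactant at its lowest located minimum, moves by 0.2 kcal/mol: the two values count as about the same; both barriers are in electronic energy in the gas phase.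

What of the other basis set in the series? That single point returns a barrier that comes to 12.8 kcal/mol above the reactant at its lowest located minimum, in electronic energy at B3LYP-D3(BJ)/def2-TZVP//B3LYP-D3(BJ)/def2-SVP in the gas phase and a -9.7 kcal/mol reaction energy between the reactant and the product, each at its lowest located minimum, in electronic energy at B3LYP-D3(BJ)/def2-TZVP//B3LYP-D3(BJ)/def2-SVP in the gas phase. From B3LYP-D3(BJ)/def2-SVP to B3LYP-D3(BJ)/def2-TZVP//B3LYP-D3(BJ)/def2-SVP the barrier, counted from the reactant at its lowest located minimum, rises by 1.3 kcal/mol; both barriers are in electronic energy in the gas phase.

The next single point shares its basis set with the first one above. What does it give? Here the calculation has a barrier that comes to 10.5 kcal/mol above the reactant at its lowest located minimum, in electronic energy at B3LYP/6-31G(d)//B3LYP-D3(BJ)/def2-SVP in the gas phase and a -17.3 kcal/mol reaction energy between the reactant and the product, each at its lowest located minimum, in electronic energy at B3LYP/6-31G(d)//B3LYP-D3(BJ)/def2-SVP in the gas phase. From B3LYP-D3(BJ)/def2-SVP to B3LYP/6-31G(d)//B3LYP-D3(BJ)/def2-SVP the barrier, counted from the reactant at its lowest located minimum, moves by 1.0 kcal/mol: the two values count as about the same; both barriers are in electronic energy in the gas phase.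

Another single point keeps the basis set of the geometries and changes the functional. This one yields a barrier that comes to 14.2 kcal/mol above the reactant at its lowest located minimum, in electronic energy at PBE0-D3(BJ)/def2-SVP//B3LYP-D3(BJ)/def2-SVP in the gas phase and a -15.0 kcal/mol reaction energy between the reactant and the product, each at its lowest located minimum, in electronic energy at PBE0-D3(BJ)/def2-SVP//B3LYP-D3(BJ)/def2-SVP in the gas phase. From B3LYP-D3(BJ)/def2-SVP to PBE0-D3(BJ)/def2-SVP//B3LYP-D3(BJ)/def2-SVP the barrier, counted from the reactant at its lowest located minimum, rises by 2.7 kcal/mol; both barriers are in electronic energy in the gas phase.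

The last single point changes both functional and basis set. This final one carries a barrier that comes to 18.0 kcal/mol above the reactant at its lowest located minimum, in electronic energy at ωB97M-V/def2-TZVP//B3LYP-D3(BJ)/def2-SVP in the gas phase and a -13.9 kcal/mol reaction energy between the reactant and the product, each at its lowest located minimum, in electronic energy at ωB97M-V/def2-TZVP//B3LYP-D3(BJ)/def2-SVP in the gas phase. From B3LYP-D3(BJ)/def2-SVP to ωB97M-V/def2-TZVP//B3LYP-D3(BJ)/def2-SVP the barrier, counted from the reactant at its lowest located minimum, rises by 6.5 kcal/mol; both barriers are in electronic energy in the gas phase.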